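`C[O:2][C:3]Cl.Fc1c(F)c(F)c([SiH3:7])c(F)c1F`

In the structures as drawn, C3 carries a methoxy group through O2 and a chlorine atom, and it has no further substituent. Si7 carries a pentafluorophenyl ring and three hydrogens, one of them H7. The reaction as drawn is `C[O:2][C:3]Cl.Fc1c(F)c(F)c([SiH3:7])c(F)c1F>>C[O:2][C@@H:3](Cl)[SiH2:7]c1c(F)c(F)c(F)c(F)c1F`. The step drawn here, read from left to right, is an insertion of a singlet carbene into the Si-H bond of a hydrosilane. On the right, C3 has four substituents: O2, chlorine, Si7 and the former H7. Two bonds form at C3, namely C3-Si7 and C3-H7, and Si7-H7 breaks.

The saddle point of this step and the minima on both sides were optimised at B3LYP-D3(BJ)/def2-SVP in the gas phase, and every other level named below is a single point on those structures. How high is the barrier between the two sides, and how far does that number differ from level to level? What reaction energy goes with each level? Unless something else is named, barriers are counted from the separated molecules and given in electronic energy, in the gas phase, at B3LYP-D3(BJ)/def2-SVP.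

The shifts come first, taken level by level. For the first single point, going from B3LYP-D3(BJ)/def2-SVP to B3LYP/6-31G(d)//B3LYP-D3(BJ)/def2-SVP, in electronic energy in the gas phase, raises the barrier, counted from the separated molecules, by 8.0 kcal/mol. Next in the series, going from B3LYP-D3(BJ)/def2-SVP to B3LYP-D3(BJ)/def2-TZVP//B3LYP-D3(BJ)/def2-SVP, in electronic energy in the gas phase, raises the barrier, counted from the separated molecules, by 2.1 kcal/mol. For the third single point, going from B3LYP-D3(BJ)/def2-SVP to M06-2X/def2-TZVP//B3LYP-D3(BJ)/def2-SVP, in electronic energy in the gas phase, raises the barrier, counted from the separated molecules, by 2.8 kcal/mol. Then, going from B3LYP-D3(BJ)/def2-SVP to ωB97M-V/def2-TZVP//B3LYP-D3(BJ)/def2-SVP, in electronic energy in the gas phase, raises the barrier, counted from the separated molecules, by 2.8 kcal/mol. The last single point completes the series: going from B3LYP-D3(BJ)/def2-SVP to ωB97X-D/def2-TZVP//B3LYP-D3(BJ)/def2-SVP, in electronic energy in the gas phase, raises the barrier, counted from the separated molecules, by 3.6 kcal/mol.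

Now the barriers themselves, in the same order of levels. One set of structures, the saddle point and the minima on both sides as optimised at B3LYP-D3(BJ)/def2-SVP, gives a barrier in electronic energy above the separated molecules in the gas phase of 4.1 kcal/mol at B3LYP-D3(BJ)/def2-SVP, 12.1 kcal/mol at B3LYP/6-31G(d), 6.2 kcal/mol at B3LYP-D3(BJ)/def2-TZVP, 6.9 kcal/mol at M06-2X/def2-TZVP, 6.9 kcal/mol at ωB97M-V/def2-TZVP and 7.7 kcal/mol at ωB97X-D/def2-TZVP.

Now the reaction energies, starting from the geometry's own level and keeping the same order. The calculation arrives at a reaction energy of -63.4 kcal/mol at B3LYP-D3(BJ)/def2-SVP in the gas phase, in electronic energy, between the separate, relaxed molecules of the two sides. The single point that opened the series yields a reaction energy of -56.6 kcal/mol at B3LYP/6-31G(d)//B3LYP-D3(BJ)/def2-SVP in the gas phase, in electronic energy, between the separate, relaxed molecules of the two sides. Next stand a reaction energy of -59.6 kcal/mol at B3LYP-D3(BJ)/def2-TZVP//B3LYP-D3(BJ)/def2-SVP in the gas phase, in electronic energy, between the separate, relaxed molecules of the two sides and a reaction energy of -61.8 kcal/mol at M06-2X/def2-TZVP//B3LYP-D3(BJ)/def2-SVP in the gas phase, in electronic energy, between the separate, relaxed molecules of the two sides. The series closes with a reaction energy of -60.7 kcal/mol at ωB97M-V/def2-TZVP//B3LYP-D3(BJ)/def2-SVP in the gas phase, in electronic energy, between the separate, relaxed molecules of the two sides and a reaction energy of -60.8 kcal/mol at ωB97X-D/def2-TZVP//B3LYP-D3(BJ)/def2-SVP in the gas phase, in electronic energy, between the separate, relaxed molecules of the two sides.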